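`CC(C)/[CH:3]=[S+:9]/[O-:8].O=C(C(F)(F)F)[CH:4]=[CH2:5]`

I start with the groups on the reacting atoms. C3 carries an isopropyl group and a double bond to S9. S9 carries O8, with a formal positive charge on S9 and a formal negative charge on O8. That is `CC(C)/[CH:3]=[S+:9]/[O-:8]`, and all seven members share it. The other partner is an alkene. C5 is a plain methylene end. C4 carries the group that varies.

Now the change itself, written for one member: `CC(C)/[CH:3]=[S+:9]/[O-:8].O=C(C(F)(F)F)[CH:4]=[CH2:5]>>CC(C)[C@H:3]1[S:9][O:8][CH2:5][C@@H:4]1C(=O)C(F)(F)F`. The C3-C4 bond forms. The O8-C5 bond forms in the same step. C3-S9 drops to a single bond, and C4-C5 drops to a single bond. The drawn product has a five-membered ring of C3, S9, O8, C5 and C4.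

What differs? Only the group on C4, so I read the alkenes. They are `[CH2:5]=[CH:4]C(=O)C(F)(F)F`, `[CH2:5]=[CH:4]C(N)=O`, `[CH2:5]=[CH:4]C(=O)OC`, `[CH2:5]=[CH:4]c1ncco1`, `[CH2:5]=[CH:4]C(F)(F)F`, `[CH2:5]=[CH:4]C(F)(F)C(F)(F)F` and `[CH2:5]=[CH:4]C=O`. The groups are trifluoroacetyl, carbamoyl, methoxycarbonyl, oxazol-2-yl, trifluoromethyl, pentafluoroethyl and formyl. I sort them by the atom bonded to C4. Four put a carbonyl carbon there: trifluoroacetyl, carbamoyl, methoxycarbonyl and formyl. That carbonyl carbon bears a trifluoromethyl group, a nitrogen, a methoxy oxygen or a hydrogen. The oxazol-2-yl group puts a ring carbon there, bonded to both the ring nitrogen and the ring oxygen. Trifluoromethyl and pentafluoroethyl put a carbon with fluorines there. In every product the group on C4 sits on the ring atom next to the one with the isopropyl group.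

What would one expect from the structures alone? The forecaster reasoned that the filled orbital of the dipole would meet the empty orbital of the alkene. It reasoned that a group lowering that empty orbital should lower the barrier. It thought that conjugating groups would help more than purely inductive ones. It judged that the trifluoroacetyl group would be the strongest acceptor and would give the lowest barrier. The formyl group should come next. The methoxycarbonyl group was thought to be a somewhat weaker conjugating acceptor than the formyl group. The carbamoyl group should be weaker still, with its nitrogen feeding electron density back into the carbonyl. The oxazol-2-yl ring should be a weaker acceptor than any carbonyl group and should follow the carbamoyl member. The forecaster argued that the trifluoromethyl and pentafluoroethyl groups would withdraw only inductively and would have the highest barriers. The larger pentafluoroethyl group was expected to end up above the trifluoromethyl group.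

Now the energies. The level is ωB97M-V/def2-TZVP//B3LYP-D3(BJ)/def2-SVP in the gas phase and the energies are given in electronic energy, unless something else is named; a barrier is counted from the separated molecules. The members are compared by their exo transition states, and the endo ones are left out. The blind forecast that the barriers would rise in the order the trifluoroacetyl member, the formyl member, the methoxycarbonyl member, the carbamoyl member, the oxazol-2-yl member, the trifluoromethyl member and the pentafluoroethyl member holds as far as the calculation tells them apart: in rising order of the barrier in electronic energy above the separated molecules at ωB97M-V/def2-TZVP//B3LYP-D3(BJ)/def2-SVP in the gas phase: the trifluoroacetyl member, 14.5 kcal/mol; the formyl member, 16.1 kcal/mol, and the methoxycarbonyl member, 16.5 kcal/mol, and the carbamoyl member, 17.0 kcal/mol, about the same; the oxazol-2-yl member, 18.4 kcal/mol, and the pentafluoroethyl member, 18.5 kcal/mol, and the trifluoromethyl member, 19.0 kcal/mol, about the same. The spread comes to a range of 4.5 kcal/mol between the lowest and the highest value of the barrier in electronic energy above the separated molecules at ωB97M-V/def2-TZVP//B3LYP-D3(BJ)/def2-SVP in the gas phase in the series.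

Now the two new bonds. By bond order is meant the Wiberg bond order in the IAO basis, by charge the IAO charge, at B3LYP-D3(BJ)/def2-SVP. The transition state is early in all seven members. I go through the members in turn. C3-C4 has made 26% of its change in bond order at the transition state of the trifluoroacetyl member, and O8-C5 has made 49% of its change in bond order. At the transition state of the trifluoroacetyl member, C3-C4 is less advanced than O8-C5. On to the next group: C3-C4 has made 34% of its change in bond order at the transition state of the carbamoyl member, and O8-C5 has made 42% of its change in bond order. Then C3-C4 has made 32% of its change in bond order at the transition state of the methoxycarbonyl member, and O8-C5 has made 43% of its change in bond order. The ring group comes next: C3-C4 has made 33% of its change in bond order at the transition state of the oxazol-2-yl member, and O8-C5 has made 43% of its change in bond order. Now the fluorinated carbons: C3-C4 has made 35% of its change in bond order at the transition state of the trifluoromethyl member, and O8-C5 has made 39% of its change in bond order. O8-C5 and C3-C4 are about equally far along at the transition state of the trifluoromethyl member. I stay with fluorine: C3-C4 has made 35% of its change in bond order at the transition state of the pentafluoroethyl member, and O8-C5 has made 40% of its change in bond order. Back to a carbonyl group: C3-C4 has made 31% of its change in bond order at the transition state of the formyl member, and O8-C5 has made 45% of its change in bond order.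

I stay at the saddle point and turn to one atom, the carbon that bears the group. I write down -0.27 e on C4 at the transition state of the trifluoroacetyl member, -0.24 e on C4 at the transition state of the carbamoyl member and -0.25 e on C4 at the transition state of the methoxycarbonyl member. Then I write down -0.22 e on C4 at the transition state of the oxazol-2-yl member, -0.26 e on C4 at the transition state of the trifluoromethyl member and -0.26 e on C4 at the transition state of the pentafluoroethyl member. The set is complete with -0.24 e on C4 at the transition state of the formyl member.

Now the two ends of the reaction, reactants and ring. The calculation gives a reaction energy of -34.3 kcal/mol in electronic energy between the separate, relaxed molecules of the two sides at ωB97M-V/def2-TZVP//B3LYP-D3(BJ)/def2-SVP in the gas phase for the trifluoroacetyl member. Then I note a reaction energy of -36.4 kcal/mol in electronic energy between the separate, relaxed molecules of the two sides at ωB97M-V/def2-TZVP//B3LYP-D3(BJ)/def2-SVP in the gas phase for the carbamoyl member. Next stands a reaction energy of -35.0 kcal/mol in electronic energy between the separate, relaxed molecules of the two sides at ωB97M-V/def2-TZVP//B3LYP-D3(BJ)/def2-SVP in the gas phase for the methoxycarbonyl member. The ring group brings a reaction energy of -34.1 kcal/mol in electronic energy between the separate, relaxed molecules of the two sides at ωB97M-V/def2-TZVP//B3LYP-D3(BJ)/def2-SVP in the gas phase for the oxazol-2-yl member. With fluorine I find a reaction energy of -37.8 kcal/mol in electronic energy between the separate, relaxed molecules of the two sides at ωB97M-V/def2-TZVP//B3LYP-D3(BJ)/def2-SVP in the gas phase for the trifluoromethyl member. Beside it I put a reaction energy of -37.2 kcal/mol in electronic energy between the separate, relaxed molecules of the two sides at ωB97M-V/def2-TZVP//B3LYP-D3(BJ)/def2-SVP in the gas phase for the pentafluoroethyl member. That leaves a reaction energy of -32.5 kcal/mol in electronic energy between the separate, relaxed molecules of the two sides at ωB97M-V/def2-TZVP//B3LYP-D3(BJ)/def2-SVP in the gas phase for the formyl member. Does the reaction energy go along with the barrier here?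

Among the seven members, in nine of the eleven pairs that differ in both, the lower barrier in electronic energy above the separated molecules at ωB97M-V/def2-TZVP//B3LYP-D3(BJ)/def2-SVP in the gas phase goes with the higher reaction energy between the separate, relaxed molecules of the two sides, in the other two with the lower; in four further pairs the barrier differs though the reaction energy does not.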